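Student: How far along its path does the saddle point of this step lie, and how does it stand among steps of its kind?

Tutor: Let us begin at the reactant end of the path, where every bond is still as drawn. The reaction is `COC(OC)/C(C)=[C:6]1/[CH2:7][C:3](=O)[O:8]1>>COC(OC)C(C)=[C:6]=[O:8].O=[C:3]=[CH2:7]`. As drawn, from left to right, this step is a [2+2] cycloreversion of a 4-alkylidene beta-lactone to two ketenes.

Look at the left side of the arrow. The ring has four atoms: C6, C7, C3 and O8, joined in that order and closed by the bond from O8 back to C6. C7 is a methylene carbon, with two hydrogens and two ring neighbours. C3 is the carbonyl carbon of the lactone: it carries an oxygen outside the ring and is bonded to C7 and to the ring oxygen O8. C6 carries the alkylidene part, a double bond that leaves the ring and ends on a carbon with no label. That outer carbon bears a methyl group and a dimethoxymethyl group, which is a carbon with one hydrogen and two methoxy groups. All of these substituents stand on the outer carbon, one atom away from C6. Within the ring, the only other attachments are the two hydrogens on C7 and the carbonyl oxygen on C3.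

Now the right side. Two molecules stand there, `COC(OC)C(C)=[C:6]=[O:8]` and `[CH2:7]=[C:3]=O`. One contains C6 and O8, along with the outer carbon and its methyl and dimethoxymethyl groups. The other contains C7 and C3, with the two hydrogens and the carbonyl oxygen. Each product has a central carbon with a carbon-carbon double bond on one side and a carbon-oxygen double bond on the other: C6 in one molecule, C3 in the other.

Set the two sides against each other, and the changes can be read off. C7-C6 breaks. C3-O8 breaks. These two ring bonds share no atom, so the ring comes apart into two fragments. C7-C3 rises to a double bond. O8-C6 rises to a double bond. No pair of atoms that was apart in the reactant becomes bonded, and no hydrogen moves. The methyl group and the dimethoxymethyl group keep all their bonds, and the double bond from C6 to the outer carbon is drawn on both sides of the arrow.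

At B3LYP-D3(BJ)/def2-SVP in the gas phase: electronic energies, counted from the minimum at the reactant end of the path; a bond's progress is the share made of its change in Wiberg bond order between the path's two ends. 50.2 kcal/mol up to the saddle point, +24.7 kcal/mol from end to end of the path. At the saddle point C7-C6 measures 1.66 Å (bond order 0.71) and C3-O8 measures 2.43 Å (bond order 0.14). The 53 steps of its class, computed alike, have a median of 57% for how far the two breaking bonds have come at the saddle point, and eight of ten lie between 54% and 62%; here it is 58% on the mean: this step lies inside that span. Of these steps the half with a reaction energy of +24.5 kcal/mol or under has its saddle points at a median of 60%, the other half at 56%: in this class the bonds have come further at the saddle points of the less uphill steps; this step is of the more uphill half. Three classes computed alike, in the order of their median reaction energies, each with that median and with the median of how far the bonds have come at its saddle points: a Diels-Alder reaction, 3,898 steps: -35.0 kcal/mol, 35%; a retro-Diels-Alder loss of dinitrogen from a 3,6-dihydropyridazine to a diene, 337 steps: -31.5 kcal/mol, 39%; this step's class, 53 steps: +24.5 kcal/mol, 57%. In 0 of every 100 steps of this step's class the bond that stands in C7-C6's place is further along at the saddle point than the one in C3-O8's, in 98 the other way round; in 2 the two are level or no call can be made; in this step C3-O8 is the further along. On a next step of this step's class allow for 5 points to either side of the class's median: eight of ten or more of its steps lie within that.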